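`CC(C)(C)[C:10](/[CH:7]=[CH:9]\[CH:6]=[CH:3]/[CH:5]=[CH2:2])=[CH2:8]`

I start with the chain itself. A tert-butyl group stands on C10. C10 also carries the methylene end C8, so the group sits right next to one end of the chain. At the other end lies the methylene C2, and its neighbour C5 bears a hydrogen. I write the step down: `CC(C)(C)[C:10](/[CH:7]=[CH:9]\[CH:6]=[CH:3]/[CH:5]=[CH2:2])=[CH2:8]>>CC(C)(C)/[C:10]1=[CH:7]/[CH:9]=[CH:6]\[CH:3]=[CH:5]/[CH2:2][CH2:8]1`.

I walk along the chain from C2 to C8 and count eight carbons, with four double bonds drawn. On the right the product is a ring of eight carbons, with three double bonds drawn. So the two chain ends meet. C2-C8 forms. I go through the rest of the chain bond by bond. C10-C8 drops to a single bond, and C7-C10 rises to a double bond. C9-C7 drops to a single bond, and C6-C9 rises to a double bond. C3-C6 drops to a single bond, and C5-C3 rises to a double bond. C2-C5 drops to a single bond.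

The step drawn here, read from left to right, is an 8 pi electrocyclic ring closure of an octatetraene.

The barrier is counted from the lowest conformer of the tetraene; the reactant end of the computed path is a coiled form of the chain that lies above that conformer, so the small height over that end is not the barrier of the reaction.

That gives me my questions. How high is the way to the ring? From which point do I count it? And what happens to the figure when I keep the geometries and change the level?

Here the level is ωB97M-V/def2-TZVP//B3LYP-D3(BJ)/def2-SVP in the gas phase, energies are told in electronic energy and a barrier is measured from the reactant at its lowest located minimum, save where something else is named.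

I take the height now. The calculation finds a barrier that comes to 14.9 kcal/mol above the reactant at its lowest located minimum, in electronic energy at ωB97M-V/def2-TZVP//B3LYP-D3(BJ)/def2-SVP in the gas phase.

Next comes the starting point. I move my zero to the minimum at the reactant end of the path. From there the computed path shows a barrier that comes to 5.4 kcal/mol above the minimum at the reactant end of the path, in electronic energy at ωB97M-V/def2-TZVP//B3LYP-D3(BJ)/def2-SVP in the gas phase.

Now I go back to the lowest conformer and hold the structures fixed. The barrier in electronic energy above the reactant at its lowest located minimum in the gas phase, always with the saddle point and the minima on both sides as optimised at B3LYP-D3(BJ)/def2-SVP, comes to 9.9 kcal/mol at B3LYP-D3(BJ)/def2-SVP, 13.7 kcal/mol at ωB97X-D/6-311+G(d,p), 12.7 kcal/mol at ωB97X-D/def2-SVP and 14.9 kcal/mol at ωB97M-V/def2-TZVP.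

I take the shifts one at a time. Going from B3LYP-D3(BJ)/def2-SVP to ωB97X-D/def2-SVP//B3LYP-D3(BJ)/def2-SVP, in electronic energy in the gas phase, raises the barrier, counted from the reactant at its lowest located minimum, by 2.8 kcal/mol. Next, going from B3LYP-D3(BJ)/def2-SVP to ωB97X-D/6-311+G(d,p)//B3LYP-D3(BJ)/def2-SVP, in electronic energy in the gas phase, raises the barrier, counted from the reactant at its lowest located minimum, by 3.8 kcal/mol.

Last question: where does the step lead? The step has a -23.4 kcal/mol reaction energy between the minima at the two ends of the path, in electronic energy at ωB97M-V/def2-TZVP//B3LYP-D3(BJ)/def2-SVP in the gas phase. The path shows a -20.8 kcal/mol reaction energy between the minima at the two ends of the path, in electronic energy at B3LYP-D3(BJ)/def2-SVP in the gas phase.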